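Student: How do I work out what it costs to split ethene off this amino ketone?

Here is the problem in full. The step is `NC[C:9](=O)[CH2:4][CH3:5]>>NC[CH:9]=O.[CH2:5]=[CH2:4]`. How high is the barrier above the reactant, and where between the two sides does the transition state stand? The energies are electronic energies at B3LYP-D3/TZVP in the gas phase, each side as the set optimised it, each molecule on its own: the energies and the saddle point come from the RGD1 data set, which assigned the saddle point to this reaction with a trained classifier and reports no path followed from it at a DFT level. Ours are the bond orders (Wiberg, IAO basis) and the IAO charges, at B3LYP-D3(BJ)/def2-SVP on the set's geometries.

Begin with the drawn structures. In the reactant the carbonyl carbon C9 carries an ethyl group: C9 is bonded to C4, C4 to C5, and C5 holds H5. In the products C9 holds the former H5 as an aldehyde carbon, while C4 and C5 make up ethene. So C9-H5 forms, C5-H5 breaks and C4-C9 breaks, while C4-C5 rises to a double bond. The aminomethyl group and the carbonyl oxygen are drawn the same on both sides.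

What shape does the saddle point take? The reacting atoms C9, C4, C5 and H5 form a ring of four atoms.

Where does the hydrogen sit in that ring? The optimised saddle point shows that C9-H5 at the transition state, 1.24 Å, is shorter than C5-H5, 1.66 Å.

How does the carbon-carbon cleavage compare with the hydrogen transfer? On shares of change: C4-C9 has made 36% of its change in bond order at the transition state, and C5-H5 is further along than C4-C9 at the transition state. Likewise, at the transition state, C9-H5 is further along than C4-C9.

Where does that place the transition state as a whole? In the calculation, on average the three forming and breaking bonds stand at 60% of their change in bond order at the transition state, and the saddle point is central.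

How high is the climb? The calculation finds an 81.6 kcal/mol barrier above the reactant. For the balance between the two sides it gives a reaction energy that comes to 30.8 kcal/mol. For the way back there is a reverse barrier of 50.7 kcal/mol above the separate products.

In short: a barrier of 81.6 kcal/mol above the reactant at B3LYP-D3/TZVP; a central transition state.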